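Which bonds have to be made and broken in `CC(=O)[N-:5]/[N+:1](C)=[N:6]/C.CO[CH:3]=[CH2:2]>>CO[C@@H:3]1[N:5](C(C)=O)[N:1](C)[N:6](C)[CH2:2]1`? Two bonds form, N6-C2 and N5-C3, one at each end of a chain of three nitrogens.

As drawn, from left to right, this step is a 1,3-dipolar cycloaddition of an azimine to an alkene.

What is the azimine? In `C/[N:6]=[N+:1](\C)[N-:5]C(C)=O`, N5 stands at one end of the chain and carries the formal negative charge and an acetyl group. N1 stands in the middle, with the formal positive charge and a methyl group. It is double-bonded to N6, which carries a methyl group of its own.

What is the alkene? In `[CH2:2]=[CH:3]OC`, C3 carries the methoxy group and one hydrogen, and C2 is a methylene end.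

What is gone on the product side? The double bond C2-C3 drops to a single bond, and N6-N1 drops to a single bond. Neither pair of atoms comes apart. The formal charges on N5 and N1 are gone.

What is the product? `CO[C@H:3]1[CH2:2][N:6](C)[N:1](C)[N:5]1C(C)=O` is a saturated ring of five atoms, three nitrogens and two carbons, in the sequence N5, N1, N6, C2, C3. It carries no formal charge. C3 is a stereocentre, with N5, C2, the methoxy group and one hydrogen around it.

Reaction energies are differences between the separate, relaxed molecules of the two sides; one set of geometries, optimised at B3LYP-D3(BJ)/def2-SVP, serves both levels; the comparison is of electronic energies in the gas phase.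

At B3LYP-D3(BJ)/def2-SVP this step's reaction energy is -50.3 kcal/mol; at B3LYP-D3(BJ)/def2-TZVP it is -40.6 kcal/mol: a shift of +9.7 kcal/mol.

Among the 232 steps counted for this class, the shift has its median at +10.0 kcal/mol; +8.5 kcal/mol to +11.5 kcal/mol holds eight of ten; among those counted, this step lies inside that span.

With a further step of this class in hand, its reaction energy at B3LYP-D3(BJ)/def2-SVP plus 10.0 kcal/mol stands for the one at B3LYP-D3(BJ)/def2-TZVP, allowing 1.5 kcal/mol (how far that span reaches from its median); the margin is on the shift between the two levels alone, not on how accurate either level is.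

Applied to this step, the rule turns -50.3 kcal/mol into -40.3 kcal/mol (plus 10.0 kcal/mol); the value computed at B3LYP-D3(BJ)/def2-TZVP is -40.6 kcal/mol, 0.3 kcal/mol away, inside the margin. This step's reaction energy is better taken from ωB97M-V/def2-TZVP, which on the same geometries gives -52.8 kcal/mol.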